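I start with the drawing, `Fc1ccc(/[CH:5]=[CH:2]\[CH2:8][O:3][CH:1]=[CH2:6])cc1`. An allyl unit and a vinyl unit hang on one oxygen, O3. On the vinyl side O3 is bonded to C1, and C1 is double-bonded to the methylene end C6. On the allyl side O3 is bonded to the methylene carbon C8, then comes C2, then C5. C5 carries the fluorinated aryl ring, and the ring stands cis to C8 across the double bond. The fluorine is at the para position of that ring.

I commit to the bond changes. C6-C5 forms. O3-C8 breaks. C1-O3 rises to a double bond and C8-C2 rises to a double bond. C6-C1 drops to a single bond and C2-C5 drops to a single bond. What comes out is an aldehyde with a terminal vinyl group, and C5 is now a stereocentre.

Here is the fork. The six reacting atoms form a ring of six atoms at the transition state, and that ring can be a chair or a boat. The bonds are identical on both paths. The chair path gives `[CH2:8]=[CH:2][C@H:5]([CH2:6][CH:1]=[O:3])c1ccc(F)cc1`. The boat path gives `[CH2:8]=[CH:2][C@@H:5]([CH2:6][CH:1]=[O:3])c1ccc(F)cc1`. The two products as drawn are mirror images, but the hand shown at C5 is arbitrary: the reactant is achiral, so each path gives both enantiomers equally.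

What would I say from the structures alone? The forecaster reasoned that the cis aryl group would have to sit pseudoaxial in the chair, and it reasoned that this would bring the boat closer to it. The forecaster argued that the boat would suffer eclipsing and a flagpole contact, and that it would give up some orbital overlap. The forecaster thought that the flat ring could rotate to ease its axial position. The remote fluorine was expected to change nothing. The forecaster judged that the chair path would keep the lower barrier, though the margin was expected to be narrow.

Now I need energies, and a convention for them: unless something else is named, an energy here is an electronic energy at ωB97M-V/def2-TZVP on geometries from B3LYP-D3(BJ)/def2-SVP in the gas phase, and a barrier is counted from the reactant at its lowest located minimum. On the order of the two barriers, the blind forecast that the chair path would have the lower barrier holds: the barrier in electronic energy above the reactant at its lowest located minimum at ωB97M-V/def2-TZVP//B3LYP-D3(BJ)/def2-SVP in the gas phase on the chair path, 36.2 kcal/mol, is lower than that on the boat path, 40.7 kcal/mol. I set them side by side, and the barrier in electronic energy above the reactant at its lowest located minimum at ωB97M-V/def2-TZVP//B3LYP-D3(BJ)/def2-SVP in the gas phase of the chair path lies 4.5 kcal/mol below that of the boat path. The size of that separation: the blind forecast of 2.5 kcal/mol for the gap by which the chair path would lie below the other, both barriers taken in electronic energy above the reactant at its lowest located minimum at ωB97M-V/def2-TZVP//B3LYP-D3(BJ)/def2-SVP in the gas phase, came out 2.0 kcal/mol too small, which counts as a hit. For the verdict, the chair path is favoured over the boat path, of the paths computed.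

Next I ask what sets the two saddle points apart. One note on terms: the bond orders are of Wiberg's kind, in the IAO basis and the charges are IAO charges, at B3LYP-D3(BJ)/def2-SVP. In the chair, O3-C8 is further along than C6-C5 at the chair transition state. In the boat, O3-C8 is further along than C6-C5 at the boat transition state. As for the place along the path, the transition state is central in both paths. I run through the remaining descriptors, and the two paths are about the same in the share of its change in bond order that C6-C5 has made, the share of its change in bond order that O3-C8 has made, the charge on O3, the charge on C8 and the charge on C5, all at the transition state. The methylene end is what is left: the chair has C6 with a charge of -0.32 e at the chair transition state, the boat has C6 with a charge of -0.34 e at the boat transition state.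

Does the product side separate the paths? The calculation finds that the reaction energy in electronic energy between the separate, relaxed molecules of the two sides at ωB97M-V/def2-TZVP//B3LYP-D3(BJ)/def2-SVP in the gas phase on the boat path, -15.6 kcal/mol, and that on the chair path, -15.6 kcal/mol, are about the same. Finally I check the geometry's own level, where the barrier in electronic energy above the reactant at its lowest located minimum at B3LYP-D3(BJ)/def2-SVP in the gas phase on the chair path, 30.6 kcal/mol, is lower than that on the boat path, 33.9 kcal/mol.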